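Two bonds have to be made in `[CH:9]#[N+:5][CH2-:1].C1C[CH:8]=[C:3](C2OCCO2)C1>>C1C[C@@H:8]2[CH:9]=[N:5][CH2:1][C@:3]2(C2OCCO2)C1`: C9-C8 and C1-C3. C8-C3 drops to a single bond, and C9-N5 drops to a double bond. As drawn, from left to right, this step is a 1,3-dipolar cycloaddition of a nitrile ylide to an alkene.

I read the left partner now. It is a chain of three heavy atoms. C9 carries one hydrogen and is triply bonded to N5. N5 carries the formal positive charge. C1 is a methylene end with the formal negative charge, and it hangs on N5 by a single bond. So the two carbon ends of that chain are C9 and C1.

Now the right partner. Its double bond joins C8 and C3 inside a ring. That ring has five carbons. C8 carries one hydrogen. C3 carries no hydrogen, and its substituent is a ring of its own. That second ring holds two oxygens and three carbons.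

I match the ends. C9 goes onto C8. C1 goes onto C3. So the chain closes onto the alkene, and the product has a new ring. The new ring holds four carbons and one nitrogen. It shares one edge with the old carbon ring. N5 stays bonded to C9 and to C1.

That is all the drawing gives me. For the rest I need the calculation. Unless the sentence names something else, read every energy as electronic energy at B3LYP-D3(BJ)/def2-SVP in the gas phase and every barrier as measured from the complex of the two partners. Bond orders are Wiberg bond orders in the IAO basis and charges are IAO charges.

I watch two pairs of atoms: C9 and C8, then C1 and C3. Once 1% of the stretch of the path in which the bonds change lies behind, the electronic energy at B3LYP-D3(BJ)/def2-SVP in the gas phase has come to 5.7 kcal/mol above the complex of the two partners; C9-C8 measures 2.74 Å (bond order 0.06), C1-C3 measures 2.83 Å (0.04).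

Where does the transition state lie? The transition state is reached at 32% of the stretch of the path in which the bonds change. How high is it? The calculation gives a barrier of 10.3 kcal/mol at B3LYP-D3(BJ)/def2-SVP in the gas phase, in electronic energy, above the complex of the two partners. Beside it stands a barrier of 11.8 kcal/mol at ωB97M-V/def2-TZVP//B3LYP-D3(BJ)/def2-SVP in the gas phase, in electronic energy, above the complex of the two partners. How far have the two forming bonds moved at that point? The two forming bonds have made 24% of their change in bond order at the transition state, on average: by that measure (under 40% early, over 60% late) it is early; where it lies on the way, in per cent of the stretch, is another measure. The path has a single stage.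

I return to C9 and C8, and to C1 and C3. Once 50% of the stretch of the path in which the bonds change lies behind, the electronic energy at B3LYP-D3(BJ)/def2-SVP in the gas phase has come to 5.1 kcal/mol above the complex of the two partners; C9-C8 measures 2.18 Å (bond order 0.50), C1-C3 measures 2.31 Å (0.46).

At 50% of that stretch the path is not yet at its end: the energy there lies 72.1 kcal/mol above the minimum at the product end of the path. The step has a reaction energy of -67.0 kcal/mol at B3LYP-D3(BJ)/def2-SVP in the gas phase, in electronic energy, between the minima at the two ends of the path. With the geometries unchanged, a better level, ωB97M-V/def2-TZVP, gives this step a reaction energy of -75.0 kcal/mol.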